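`Cl[C:9]([CH:1]=[CH2:3])=[CH2:8].CO/[CH:7]=[CH:2]/C=O`

Both reactions join the same chlorine-bearing diene, `Cl[C:9]([CH:1]=[CH2:3])=[CH2:8]`, to an enal with an aldehyde group on C2. The two enals differ at C7 alone: `CO/[CH:7]=[CH:2]/C=O` carries a methoxy group there, and `CC/[CH:7]=[CH:2]/C=O` an ethyl group. The bonds C3-C7 and C8-C2 must form. The varied group therefore sits directly on an atom that gains a bond, and the aldehyde group sits on its alkene neighbour. In both transition states the reacting atoms form a ring of six atoms, the approach is endo, and the aldehyde carbonyl group is s-cis to the reacting double bond beside it.

From the structures one would expect the barrier to hang mostly on how electrophilic the enal remained with its substituent in place. The forecaster reasoned that ethyl on C7 would slightly dampen the electron deficiency of the alkene and leave the enal a good partner. The forecaster argued that the lone pair of the methoxy oxygen would conjugate through C7 and C2 into the aldehyde. That donation should leave the alkene far less eager to accept electrons from the diene. The forecaster assumed that the delocalisation stabilising the starting enal would be largely lost as C7 became tetrahedral. The forecaster concluded that the ethyl member would have the lower barrier, and it judged that the methoxy member would lie above it by a definite margin.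

Unless something else is named, an energy here is an electronic energy at ωB97M-V/def2-TZVP on geometries from B3LYP-D3(BJ)/def2-SVP in the gas phase, and a barrier is counted from the separated molecules. The direction of the effect: the blind forecast that the ethyl member would have the lower barrier holds: the barrier in electronic energy above the separated molecules at ωB97M-V/def2-TZVP//B3LYP-D3(BJ)/def2-SVP in the gas phase for the ethyl member, 19.6 kcal/mol, is lower than that for the methoxy member, 25.4 kcal/mol. The blind forecast of 4.0 kcal/mol for the gap by which the ethyl member would lie below the other, both barriers taken in electronic energy above the separated molecules at ωB97M-V/def2-TZVP//B3LYP-D3(BJ)/def2-SVP in the gas phase, came out 1.8 kcal/mol too small, which counts as a hit. The barrier in electronic energy above the separated molecules at ωB97M-V/def2-TZVP//B3LYP-D3(BJ)/def2-SVP in the gas phase of the methoxy member lies 5.8 kcal/mol above that of the ethyl member.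

The transition states come next. By bond order is meant the Wiberg bond order in the IAO basis, by charge the IAO charge, at B3LYP-D3(BJ)/def2-SVP. C3-C7 is the new bond that ends on the varied carbon. The optimised structures have a C3-C7 distance of 2.05 Å at the transition state of the methoxy member and a C3-C7 distance of 2.08 Å at the transition state of the ethyl member. The new bond at the aldehyde end is C8-C2. C8-C2 at the transition state of the methoxy member, 2.35 Å, is shorter than that bond at the transition state of the ethyl member, 2.46 Å. Within each member, C3-C7 is further along than C8-C2 at the transition state of the methoxy member, and C3-C7 is further along than C8-C2 at the transition state of the ethyl member. The transition state is early in both members.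

The two alkene carbons can then be set side by side. The charge on C7 at the transition state of the methoxy member, 0.10 e, is more positive than that at the transition state of the ethyl member, -0.09 e. The charge on C2 at the transition state of the ethyl member, -0.19 e, is more positive than that at the transition state of the methoxy member, -0.23 e. For the two diene ends, the two members are about the same in the charge on C3 and the charge on C8, all at the transition state.

Where the step ends is a matter of the reaction energy. The reaction energy in electronic energy between the separate, relaxed molecules of the two sides at ωB97M-V/def2-TZVP//B3LYP-D3(BJ)/def2-SVP in the gas phase for the methoxy member, -38.9 kcal/mol, is higher than that for the ethyl member, -43.6 kcal/mol. One further comparison of barriers remains. The barrier in electronic energy above the separated molecules at B3LYP-D3(BJ)/def2-SVP in the gas phase for the ethyl member, 13.0 kcal/mol, is lower than that for the methoxy member, 18.8 kcal/mol.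

Does the C8-C2 distance at the transition state go along with the barrier here?

In this pair the lower barrier in electronic energy above the separated molecules at ωB97M-V/def2-TZVP//B3LYP-D3(BJ)/def2-SVP in the gas phase goes with the longer C8-C2 distance at the transition state.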